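`C[C:3](C)=[C:6]=O.C[C:2]#[CH:7]`

Two methyl groups sit on C3 and one methyl group sits on C2 in the step `C[C:3](C)=[C:6]=O.C[C:2]#[CH:7]>>C[C:3]1(C)[C:6](=O)[C:2](C)=[CH:7]1`. As drawn, from left to right, this step is a [2+2] cycloaddition of a ketene with an alkyne to a cyclobutenone. On the left stand two molecules, a ketene and an alkyne. The ketene has C3 double-bonded to C6 and C6 double-bonded to oxygen. The alkyne, propyne, has the triple bond C2-C7 and a hydrogen at C7. On the right stands one molecule, a cyclobutenone whose four-membered ring holds C3, C6, C2 and C7, with the carbonyl group at C6. Two bonds form: C3-C7 joins the carbon bearing two methyl groups to the carbon bearing the hydrogen, and C6-C2 joins the carbonyl carbon to the carbon bearing one methyl group. No bond breaks as drawn. C3-C6 drops to a single bond, and C2-C7 drops to a double bond. Reaction energies are differences between the separate, relaxed molecules of the two sides; all energies are electronic energies in the gas phase; the two levels differ in how the energy is computed, not in the structures: the geometries are those of B3LYP-D3(BJ)/def2-SVP. This step's reaction energy is -39.4 kcal/mol at B3LYP/def2-SVP and -44.7 kcal/mol at B3LYP-D3(BJ)/def2-SVP: the reaction energy shifts by -5.3 kcal/mol. In this class, with 76 steps counted, the same change of level shifts the reaction energy by -5.5 kcal/mol in the median, by -7.5 kcal/mol to -4.1 kcal/mol in eight of ten; this step, one of those counted, lies inside that span. With a further step of this class in hand, the class's rule gives that step's reaction energy at B3LYP-D3(BJ)/def2-SVP as the one at B3LYP/def2-SVP less 5.5 kcal/mol, with a margin of 2.0 kcal/mol (how far that span reaches from its median); the margin is on the shift between the two levels alone, not on how accurate either level is. Applied to this step, the rule turns -39.4 kcal/mol into -44.9 kcal/mol (less 5.5 kcal/mol), where B3LYP-D3(BJ)/def2-SVP gives -44.7 kcal/mol; the two values lie 0.2 kcal/mol apart, inside the margin.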